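How much does the barrier of this step depend on the level of theory?

Begin with the ring of atoms in which the bonds change, and read it off the step as drawn, `COC(=O)[C:2](C)=[N+:5]=[N-:4].COC(=O)C[C:9]#[CH:8]>>COC(=O)C[C:9]1=[CH:8][N:4]=[N:5][C@:2]1(C)C(=O)OC`. At the saddle point the reacting atoms form a ring of five: C2, N5, N4, C8 and C9. As drawn, from left to right, this step is a 1,3-dipolar cycloaddition of a diazo compound to an alkyne.

Walk round that ring on the drawing. In the left-hand molecule, C2 carries a methyl group and an ester group and is double-bonded to N5, and N5 is bonded to the terminal N4. In the partner, C8 is the terminal alkyne carbon, and C9, triple-bonded to it, carries a methylene group that leads to another ester group. Two bonds form: C2-C9 and N4-C8. C2-N5 drops to a single bond, and C9-C8 is drawn as a double bond in the product. C2 ends as a ring carbon that keeps its methyl and ester groups, with C9 and N5 as its neighbours in the ring.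

The saddle point and the minima on both sides were optimised at B3LYP-D3(BJ)/def2-SVP, and each other level here is a single point on those geometries. That leaves three plain questions. What barrier does each level give on these structures? What reaction energy? And how far does each single point stand from the geometry's own level?

Take the convention for the energies now: unless something else is named, barriers are counted from the separated molecules and given in electronic energy, in the gas phase, at B3LYP-D3(BJ)/def2-SVP. The geometry's own level gives the step a barrier that comes to 9.9 kcal/mol in electronic energy above the separated molecules at B3LYP-D3(BJ)/def2-SVP in the gas phase. The next single point yields a barrier that comes to 8.9 kcal/mol in electronic energy above the separated molecules at B3LYP-D3(BJ)/6-31G(d)//B3LYP-D3(BJ)/def2-SVP in the gas phase. The remaining one yields a barrier that comes to 14.8 kcal/mol in electronic energy above the separated molecules at B3LYP-D3(BJ)/def2-TZVP//B3LYP-D3(BJ)/def2-SVP in the gas phase.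

Now the two ends of the step. Between reactants and product, the calculation has a -50.9 kcal/mol reaction energy in electronic energy between the separate, relaxed molecules of the two sides at B3LYP-D3(BJ)/def2-SVP in the gas phase. The next single point yields a -54.1 kcal/mol reaction energy in electronic energy between the separate, relaxed molecules of the two sides at B3LYP-D3(BJ)/6-31G(d)//B3LYP-D3(BJ)/def2-SVP in the gas phase. The remaining one yields a -43.0 kcal/mol reaction energy in electronic energy between the separate, relaxed molecules of the two sides at B3LYP-D3(BJ)/def2-TZVP//B3LYP-D3(BJ)/def2-SVP in the gas phase.

Last, set each barrier beside the one at the geometry's own level, in the same order. For the saddle point of this step, from B3LYP-D3(BJ)/def2-SVP to B3LYP-D3(BJ)/6-31G(d)//B3LYP-D3(BJ)/def2-SVP the barrier, counted from the separated molecules, moves by 1.0 kcal/mol: the two values count as about the same; both barriers are in electronic energy in the gas phase. For the remaining single point, from B3LYP-D3(BJ)/def2-SVP to B3LYP-D3(BJ)/def2-TZVP//B3LYP-D3(BJ)/def2-SVP the barrier, counted from the separated molecules, rises by 4.9 kcal/mol; both barriers are in electronic energy in the gas phase. Outside that comparison, ωB97M-V/def2-TZVP, which benchmarks usually find more accurate, gives this step a barrier of 15.1 kcal/mol and a reaction energy of -52.1 kcal/mol on the same geometries.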